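The reactant `O=CC[NH:4][CH:6]=O` is a formamide: C6 carries a carbonyl oxygen and its own hydrogen, H6, while N4 carries H4 and a methylene group, which in turn bears an aldehyde group. The step as drawn is `O=CC[NH:4][CH:6]=O>>[H][H].O=CC[N:4]=[C:6]=O`. The steps of its class are taken from two public data sets and computed anew: those in which the same pattern of bonds between the same elements forms, breaks and changes in order.

The two hydrogens that react stand on neighbouring atoms, H4 on the nitrogen N4 and H6 on the carbon C6, and the amide link N4-C6 joins those two atoms. No atom bears a formal charge in any of the three structures. One molecule enters the step and two leave it, with no second reactant and no added reagent. The methylene carbon stays bonded to N4, and the aldehyde group is drawn alike on both sides, as is the carbon-oxygen double bond at C6.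

In this step two bonds break, N4-H4 and C6-H6. One bond forms, H4-H6, and it joins the two hydrogens to each other. N4-C6 rises to a double bond. At the saddle point the reacting atoms H4, N4, C6 and H6 form a ring of four atoms. The products are dihydrogen, `[H][H]`, and the isocyanate `O=[C:6]=[N:4]CC=O`, which keeps the aldehyde group at the end of its chain. In that isocyanate N4 now bears no hydrogen and is bonded to the methylene carbon and, by a double bond, to C6; C6 now bears no hydrogen and has two double bonds, one to N4 and one to oxygen.

Counted from the minimum at the reactant end of the path: electronic energies, gas phase, geometries from B3LYP-D3(BJ)/def2-SVP throughout. 88.7 kcal/mol at M06-2X/def2-TZVP, 87.1 kcal/mol at ωB97M-V/def2-TZVP: this step's barrier moves by -1.6 kcal/mol between the two. Among the 52 steps of its class computed alike the median move is -1.1 kcal/mol; between -1.6 kcal/mol and -0.6 kcal/mol lie eight of ten: this step lies at the lower edge of that span. A next step of this class computed alike: its barrier at M06-2X/def2-TZVP plus the class's median, give or take 0.5 kcal/mol, is what to expect at ωB97M-V/def2-TZVP: it held in eight of ten or more of these steps. For this step too the sum came within the allowance: 87.6 kcal/mol, 0.5 kcal/mol from its barrier at ωB97M-V/def2-TZVP; taken as it is, the barrier at M06-2X/def2-TZVP misses that at ωB97M-V/def2-TZVP by 1.6 kcal/mol; this step is one of the 52 steps counted.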